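`CO[C@H:4]1[CH:7]=[C:1](c2cccnc2)[C:9]1=O>>CO/[CH:4]=[CH:7]\[C:1](c1cccnc1)=[C:9]=O`

`CO[C@H:4]1[CH:7]=[C:1](C=O)[C:9]1=O>>CO/[CH:4]=[CH:7]\[C:1](C=O)=[C:9]=O`

The two reactions drawn here belong to one class: read from left to right, each is an electrocyclic ring opening of a cyclobutenone to a vinylketene.

In the 3-pyridyl member and the formyl member alike, the reactant is a four-membered ring of the carbon atoms C1, C7, C4 and C9. C9 is the ketone carbon of the ring and carries the carbonyl oxygen. C4 is the saturated ring carbon, a stereocentre as drawn, with one hydrogen and a methoxy group. C7 bears one hydrogen and is joined to C1 by the double bond of the ring. In both reactions C9-C4 breaks, and the ring opens to a chain. C4-C7 rises to a double bond, C1-C7 drops to a single bond, and C9-C1 rises to a double bond. The one group that differs sits on C1, which is bonded directly to C9, an end of the breaking bond. In the 3-pyridyl member this group is a six-membered ring with one nitrogen atom, linked to C1 through a ring carbon. In the formyl member it is a carbon bearing one hydrogen and a doubly bonded oxygen, linked to C1 through that carbon. Each product is an open chain with the methoxy group on C4, the varied group on C1, and a ketene carbon at C9, doubly bonded to C1 and to its oxygen.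

Each structure is the one optimised at B3LYP-D3(BJ)/def2-SVP, whatever the level of its energy; the kind of energy and the medium stay the same throughout: electronic energy, in the gas phase; either member's barrier starts from the reactant at its lowest located minimum; two barriers that lie 1.0 kcal/mol or less apart count as too close to call. The 3-pyridyl member's barrier stands at 35.8 kcal/mol and the formyl member's at 32.3 kcal/mol at M06-2X/def2-TZVP; the formyl member's is the lower by 3.5 kcal/mol. At ωB97M-V/def2-TZVP, the 3-pyridyl member has a barrier of 37.2 kcal/mol and the formyl member one of 33.3 kcal/mol; between the two lies a gap of 3.9 kcal/mol, the formyl member being the lower. The change from M06-2X/def2-TZVP to ωB97M-V/def2-TZVP moves the 3-pyridyl member's barrier by +1.4 kcal/mol and the formyl member's by +1.0 kcal/mol; taken as the formyl member's barrier less the 3-pyridyl member's, the gap is -3.5 kcal/mol at M06-2X/def2-TZVP and -3.9 kcal/mol at ωB97M-V/def2-TZVP, a move of 0.4 kcal/mol. For the 350 pairs counted in this class, which 307 reactions make up, the median size of a barrier's move is 0.8 kcal/mol, that of a gap's move 0.2 kcal/mol; 0.4 kcal/mol or less is the move of eight gaps in ten; among the 223 pairs with a called gap at M06-2X/def2-TZVP the order is the same at ωB97M-V/def2-TZVP for 205, the other way round for none and too close to call for 18; this pair is one of those counted. Turning to a further pair of the class, the gap at M06-2X/def2-TZVP carries over to ωB97M-V/def2-TZVP as it is, within 0.4 kcal/mol in eight cases of ten; a barrier by itself moves by 0.8 kcal/mol in the median, at least twice as far as a gap (0.2 kcal/mol); these numbers are on the change of level alone, not on how true either level is. Worked on this pair: a move of 0.4 kcal/mol, within the allowance of 0.4 kcal/mol; and the order stands: the lower barrier is the formyl member's at M06-2X/def2-TZVP and at ωB97M-V/def2-TZVP.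

How often such an estimate holds was counted on some computed cases of the class; for further cases it may hold less often.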